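Start with the groups that sit on and next to the reacting atoms, and read them off this reaction: `CCS[C:1](=O)[O:9]/[C:2](C)=[CH:7]\[C:8](CC)=[O:3]>>CCS[C:1](=O)[O:3]/[C:8](CC)=[CH:7]\[C:2](C)=[O:9]`. What does C1 carry? You find an ethylthio group, bound through sulfur, a doubly bonded oxygen of its own, and O9. Now walk away from C1 through O9. O9 is bonded to C2, and C2 bears a methyl group and a double bond to C7. C7 carries one hydrogen and links on to C8. C8 bears an ethyl group and a double bond to O3, so the other end of the chain is a ketone. As drawn, O9 and C8 stand on the same side of the double bond at C7.

How far apart are the two oxygens? Along the chain they are four bonds apart, with C2, C7 and C8 between them.

Now look at the right-hand side. What has happened to C1? It still has its ethylthio group and its doubly bonded oxygen, but its third partner is now O3. O9 has become a ketone oxygen on the carbon with the methyl group. So the whole unit around C1 passes from one oxygen to the other, and the chain answers by exchanging its double bonds. The methyl group stays on C2 and the ethyl group stays on C8. You are looking at one step, and the drawn structures say what must change in it, though they say nothing of its height. How high is the saddle point between the two ends?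

Each number in a solvent rests on single points at the gas-phase geometries, in electronic energy at B3LYP-D3(BJ)/def2-SVP, and is set against the gas phase; the barrier is counted from the minimum at the reactant end of the path; up to 0.5 kcal/mol counts as about the same. The calculation gives a barrier of 17.9 kcal/mol in the gas phase for the passage of C1 from O9 to O3. Acetonitrile lowers the barrier by 0.6 kcal/mol in the conductor-like model and lowers it by 1.0 kcal/mol in SMD. Toluene lowers the barrier by 0.3 kcal/mol in the conductor-like model and lowers it by 0.6 kcal/mol in SMD: the first counts as about the same as in the gas phase. Between the two solvents in the conductor-like model the barrier differs by 0.3 kcal/mol, which counts as about the same. Charges are IAO charges. The labelled atoms are the carbonyl carbon C1, the two oxygens O9 and O3, and the chain carbons C2, C7 and C8; at them O3-C1 forms, O9-C1 breaks, C8-C7 and C2-O9 rise to double bonds, and O3-C8 and C7-C2 drop to single bonds. Signs aside, the labelled atoms bear 0.12 e more charge at the transition state than at the reactant end of the path. Take 100 steps computed alike whose labelled atoms bear over 0.10 e more charge, signs aside, at the transition state: acetonitrile in the conductor-like model lowers the barrier in 62 of them, leaves it about the same in 21 and raises it in 17; this step is among the 62 with the lower barrier; in SMD acetonitrile lowers this step's barrier.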